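The bonds that have to be made in `C=C[C:6]#[N+:2][O-:7].COC[CH:9]=[S:5]>>C=C[C:6]1=[N:2][O:7][C@H:9](COC)[S:5]1` are C6-S5 and O7-C9, and what gives way is part of the multiple bonds C6-N2 and S5-C9. The step drawn here, read from left to right, is a 1,3-dipolar cycloaddition of a nitrile oxide to a thiocarbonyl group. The nitrile oxide `C=C[C:6]#[N+:2][O-:7]` offers a chain of three atoms at its reacting end: C6 is triply bonded to N2, and N2 is singly bonded to O7, with a formal positive charge on N2 and a formal negative charge on O7. A vinyl group stands directly on C6, and its carbon-carbon double bond is drawn unchanged in the product. The thiocarbonyl partner `COC[CH:9]=[S:5]` has C9 doubly bonded to S5, and S5 carries no other group. C9 bears one hydrogen and a methoxymethyl group; the methylene carbon of that group is the atom next to C9, and the ether oxygen is joined to that methylene carbon. The ether oxygen is no reacting atom, and the methoxymethyl group stays intact as drawn.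

The new bonds join the two ends of the nitrile oxide unit to the two atoms of the thiocarbonyl group: carbon C6 bonds to sulfur S5, and oxygen O7 bonds to carbon C9. C6-N2 drops to a double bond, and S5-C9 drops to a single bond. N2-O7 is drawn as a single bond on both sides, and the two formal charges are gone in the product. No bond breaks as drawn. The product `C=C[C:6]1=[N:2][O:7][C@H:9](COC)[S:5]1` holds a ring of five atoms, running from C6 through N2, O7, C9 and S5 back to C6, and its one double bond within the ring is C6-N2. C6 still carries the vinyl group, now with N2 and S5 as its ring neighbours. C9 has become a stereocentre, bearing O7, S5, hydrogen and the methoxymethyl group, with one configuration drawn. Between the two ends, at the saddle point, the reacting atoms C6, N2, O7, C9 and S5 form a ring of five atoms. The path from that point was followed down to both ends, and the question for this step is how far C6-S5 and O7-C9 have come there.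

Energies are electronic, at B3LYP-D3(BJ)/def2-SVP in the gas phase, counted from the complex of the two partners; how far a bond has come means the share made of its change in Wiberg bond order between the path's two ends. The step has a barrier of 6.1 kcal/mol and a reaction energy of -36.3 kcal/mol. The saddle point has C6-S5 at 2.48 Å (bond order 0.26) and O7-C9 at 2.32 Å (bond order 0.22). The 64 steps of its class, computed alike, have a median of 23% for how far the two forming bonds have come at the saddle point, and eight of ten lie between 18% and 24%; here it is 24% on the mean: this step lies at the upper edge of that span, within a point of its end. These steps split at their median reaction energy, -35.4 kcal/mol: the more downhill half has its saddle points at a median of 20%, the other half at 24%: in this class the bonds have come less far at the saddle points of the more downhill steps; this step is of the more downhill half. Three classes computed alike, in the order of their median reaction energies, each with that median and with the median of how far the bonds have come at its saddle points: this step's class, 64 steps: -35.4 kcal/mol, 23%; a Diels-Alder reaction of a 2-pyrone with an alkene, 34 steps: -13.6 kcal/mol, 40%; a loss of carbon dioxide from a 1,3,4-oxadiazol-2(3H)-one to a nitrile imine, 89 steps: +38.3 kcal/mol, 70%. Within 5 points of the median of this step's class: there lie eight of ten or more of its steps, and so much a next step of the class has to allow for; less far the more downhill that next step is. With the geometries unchanged, a better level, ωB97M-V/def2-TZVP, gives this step a reaction energy of -45.8 kcal/mol. At ωB97M-V/def2-TZVP the median reaction energy for this step's class would be about -45 kcal/mol in place of -35.4 kcal/mol. At ωB97M-V/def2-TZVP the median reaction energy for the Diels-Alder reaction of a 2-pyrone with an alkene would be about -21 kcal/mol in place of -13.6 kcal/mol.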